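The groups on the reacting atoms can be read off the reaction as drawn, `CC[C@H:9]([CH2:1][CH:4]=[CH2:3])[CH:2]=[CH2:6]>>CC/[CH:9]=[CH:2]\[CH2:6][CH2:3][CH:4]=[CH2:1]`: an ethyl group and a hydrogen sit on C9, and the other five reacting atoms, C1, C2, C3, C4 and C6, bear hydrogen alone. As drawn, from left to right, this step is a Cope rearrangement.

The reactant is an open-chain hydrocarbon with two terminal double bonds. C9 is its one stereocentre and carries four different groups: the ethyl group, a hydrogen, a vinyl group made up of C2 and C6, and an allyl group made up of C1, C4 and C3. Along the chain the six reacting atoms run C6, C2, C9, C1, C4, C3, with the saturated pair C9 and C1 in the middle and a double bond at each end, one between C2 and C6 and one between C3 and C4. C3 and C6 are the two methylene ends of this chain. C3-C6 forms between them. In the same step C1-C9 breaks. C4-C1 rises to a double bond, and C9-C2 rises to a double bond. C3-C4 drops to a single bond, and C2-C6 drops to a single bond. At the saddle point the six reacting atoms form a ring with a boat shape.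

The product is again an open chain, now with C3 and C6 as adjacent methylene links. C1 is a methylene end of a new terminal double bond. The new internal double bond between C9 and C2 is drawn cis, with the ethyl group and a hydrogen on C9, and C9 is a stereocentre no longer.

Gas phase, electronic energies, barriers from the reactant at its lowest located minimum; the geometries come from B3LYP-D3(BJ)/def2-SVP. -3.1 kcal/mol: by so much this step's barrier moves from B3LYP/def2-SVP, 42.4 kcal/mol, to B3LYP-D3(BJ)/def2-SVP, 39.3 kcal/mol. In its class, 506 steps computed alike, the same change comes to -2.6 kcal/mol in the median and to between -5.0 kcal/mol and -1.6 kcal/mol in eight of ten: this step lies inside that span. What to allow for on a next step of this class computed alike: 2.4 kcal/mol around the barrier at B3LYP/def2-SVP with the class's median added, as in eight of ten or more of these steps. Held against this step: the sum, 39.8 kcal/mol, lies 0.5 kcal/mol from the barrier at B3LYP-D3(BJ)/def2-SVP, 39.3 kcal/mol: inside the allowance.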